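`O=S(=O)(c1ccccc1)[N:9]=[N+:3]=[N-:6].C/[CH:8]=[CH:7]\[N+](=O)[O-]>>C[C@@H:8]1[N:9](S(=O)(=O)c2ccccc2)[N:3]=[N:6][C@@H:7]1[N+](=O)[O-]`

`O=S(=O)(c1ccccc1)[N:9]=[N+:3]=[N-:6].C/[CH:8]=[CH:7]\CC#N>>C[C@H:8]1[N:9](S(=O)(=O)c2ccccc2)[N:3]=[N:6][C@H:7]1CC#N`

The pair shown is made of two reactions of a single class: from left to right as drawn, a 1,3-dipolar cycloaddition of an azide to an alkene each time.

One swap separates the two: the group on C7 is a nitro group in the nitro member and a cyanomethyl group in the cyanomethyl member. Left-hand side of each: two molecules. One is phenylsulfonyl azide, identical in both members, with a chain of three nitrogens running N9, N3, N6; N9 is bonded to sulfur, N3 carries a formal plus charge and N6 a formal minus charge. The other is an alkene with its double bond between C8 and C7, a methyl group on C8 and the varied group on C7. Right-hand side of each: one molecule, with a ring of five atoms running C8, N9, N3, N6, C7.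

Now the bonds. N9-C8 forms. N6-C7 forms. C8-C7 drops to a single bond. N9-N3 drops to a single bond. No bond is gone outright: every atom of the left-hand side stands on the right. The formal charges on N3 and N6 have disappeared, and the ring's one double bond lies between those two nitrogens.

Note for later: the varied group sits on C7, an atom whose bonds change, on each side. In the nitro member, the nitro nitrogen is bonded directly to C7. In the cyanomethyl member, a methylene carbon is bonded to C7, and the cyano group is attached to that methylene.

One definition serves both members: right-hand side less left-hand side, taken between the separate, relaxed molecules of the two sides; which member has the lower, that is the more negative, reaction energy is said only for differences above 1.0 kcal/mol; only the level changes; the reaction energies stay electronic and in the gas phase; the structures of reactants and products were optimised once, at B3LYP-D3(BJ)/def2-SVP, and both levels use them.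

The reaction energies at B3LYP-D3(BJ)/def2-SVP are -24.6 kcal/mol (the nitro member) and -29.7 kcal/mol (the cyanomethyl member); the two differ by 5.1 kcal/mol, with the cyanomethyl member the lower.

Taken at B3LYP-D3(BJ)/def2-TZVP, the reaction energy is -16.6 kcal/mol in the nitro member's case and -21.1 kcal/mol in the cyanomethyl member's: the cyanomethyl member is lower in reaction energy by 4.5 kcal/mol.

Run the cyanomethyl member's reaction forwards and the nitro member's backwards, on paper: the energy of that exchange is the cyanomethyl member's reaction energy less the nitro member's.

Putting B3LYP-D3(BJ)/def2-TZVP in place of B3LYP-D3(BJ)/def2-SVP shifts the nitro member's reaction energy by +8.0 kcal/mol and the cyanomethyl member's by +8.6 kcal/mol; the difference reads -5.1 kcal/mol at B3LYP-D3(BJ)/def2-SVP and -4.5 kcal/mol at B3LYP-D3(BJ)/def2-TZVP and so changes by 0.6 kcal/mol.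

For this class the count runs over 490 pairs, which draw on 505 reactions: the median sizes are 6.8 kcal/mol for the shift of a reaction energy and 0.4 kcal/mol for the change of a difference; in eight pairs out of ten the change stays at 0.9 kcal/mol or less; a lower member is named at B3LYP-D3(BJ)/def2-SVP in 350 pairs; at B3LYP-D3(BJ)/def2-TZVP that member stays lower in 299, gives way in 1, and the call is too close in 50; this pair was itself counted.

For a pair of the class that was not counted, take the difference at B3LYP-D3(BJ)/def2-TZVP to be its value at B3LYP-D3(BJ)/def2-SVP: within 0.9 kcal/mol of that value eight times out of ten; the ranking is kept in 299 of 350 ranked pairs; single reaction energies are shifted at least twice as much, 6.8 kcal/mol against 0.4 kcal/mol in the median; whether either level is right in itself, these counts do not say.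

This pair: a change of 0.6 kcal/mol in the difference, within the 0.9 kcal/mol that covers eight pairs in ten; at B3LYP-D3(BJ)/def2-SVP as at B3LYP-D3(BJ)/def2-TZVP, the lower reaction energy belongs to the cyanomethyl member.

How often such an estimate holds was counted on some computed cases of the class; for further cases it may hold less often.

B3LYP-D3(BJ)/def2-TZVP puts the reaction energies too high: on the same geometries ωB97M-V/def2-TZVP gives -27.1 kcal/mol for the nitro member and -31.2 kcal/mol for the cyanomethyl member.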